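`C[S@@:3](=[O:7])[CH2:6]/[CH:1]=[CH:2]/c1cccc(F)c1`

I start with what is drawn. S3 carries a methyl group and O7. C6 is a methylene joined to S3 and to the alkene carbon C1. The other alkene carbon, C2, carries a phenyl ring with a fluorine in the meta position.

The step as drawn: `C[S@@:3](=[O:7])[CH2:6]/[CH:1]=[CH:2]/c1cccc(F)c1>>C[S:3][O:7][C@@H:2](c1cccc(F)c1)[CH:1]=[CH2:6]`.

As drawn, from left to right, this step is a [2,3]-sigmatropic rearrangement of an allylic sulfoxide or selenoxide (the Mislow-Evans type).

I read off the changes. C2-O7 forms and C6-S3 breaks. C1-C6 rises to a double bond. C2-C1 drops to a single bond. S3-O7 drops to a single bond. At the transition state the reacting atoms form a ring of five atoms.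

What should the structures lead to? The forecaster reasoned that the ring on C2 would help carry positive character at that carbon. It expected the meta fluorine to temper that help slightly. The forecaster argued that the alkene would lose its conjugation with the ring and that this would raise the barrier somewhat. It judged that a weaker single bond between sulfur and oxygen would replace the strong link of the sulfoxide. So the step should be endothermic, and the barrier should carry the cost of the lost conjugation.

Now I need an energy. The setting, unless another is named: electronic energy, ωB97M-V/def2-TZVP//B3LYP-D3(BJ)/def2-SVP, the gas phase, with a barrier measured from the reactant at its lowest located minimum. I begin with the bare electronic energy, and the saddle point stands at a barrier of 25.2 kcal/mol in electronic energy above the reactant at its lowest located minimum at ωB97M-V/def2-TZVP//B3LYP-D3(BJ)/def2-SVP in the gas phase. The blind forecast of 22.0 kcal/mol for the barrier in electronic energy above the reactant at its lowest located minimum at ωB97M-V/def2-TZVP//B3LYP-D3(BJ)/def2-SVP in the gas phase was 3.2 kcal/mol too low.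

I go on to the next kind of energy. With the zero-point term I write down a barrier of 24.2 kcal/mol in electronic energy with zero-point energy above the reactant at its lowest located minimum at ωB97M-V/def2-TZVP//B3LYP-D3(BJ)/def2-SVP in the gas phase. Enthalpy is next on my list, and I note a barrier of 24.0 kcal/mol in enthalpy above the reactant at its lowest located minimum at ωB97M-V/def2-TZVP//B3LYP-D3(BJ)/def2-SVP in the gas phase. Then comes free energy, where I take a barrier of 24.8 kcal/mol in free energy (harmonic, 1 atm) above the reactant at its lowest located minimum at ωB97M-V/def2-TZVP//B3LYP-D3(BJ)/def2-SVP in the gas phase. Treating the low modes after Grimme, I have a barrier of 24.6 kcal/mol in free energy (low modes after Grimme, 1 atm) above the reactant at its lowest located minimum at ωB97M-V/def2-TZVP//B3LYP-D3(BJ)/def2-SVP in the gas phase.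

One term remains. The standard state of a free energy for dissolved species fixes the reference concentration at which every species is counted. Keeping the harmonic modes and changing the standard state, I arrive at a barrier of 24.8 kcal/mol in free energy (harmonic, 1 M) above the reactant at its lowest located minimum at ωB97M-V/def2-TZVP//B3LYP-D3(BJ)/def2-SVP in the gas phase. With the Grimme treatment on that same standard state, I settle on a barrier of 24.6 kcal/mol in free energy (low modes after Grimme, 1 M) above the reactant at its lowest located minimum at ωB97M-V/def2-TZVP//B3LYP-D3(BJ)/def2-SVP in the gas phase.

Where does the step lead? The blind forecast of 9.0 kcal/mol for the reaction energy in electronic energy between the reactant and the product, each at its lowest located minimum at ωB97M-V/def2-TZVP//B3LYP-D3(BJ)/def2-SVP in the gas phase was 5.9 kcal/mol too high. I find a 3.1 kcal/mol reaction energy in electronic energy between the reactant and the product, each at its lowest located minimum at ωB97M-V/def2-TZVP//B3LYP-D3(BJ)/def2-SVP in the gas phase. I get a 3.0 kcal/mol reaction energy in electronic energy between the minima at the two ends of the path at ωB97M-V/def2-TZVP//B3LYP-D3(BJ)/def2-SVP in the gas phase. I note a -5.2 kcal/mol reaction energy in electronic energy between the minima at the two ends of the path at B3LYP-D3(BJ)/def2-SVP in the gas phase.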